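The forecaster thought at once of a ring-closing addition of a four-carbon chain across a double bond. The reaction as drawn is `F/[CH:3]=[CH:5]/[CH:4]=[CH2:1].O=C1OC(=O)[CH:7]=[CH:2]1>>O=C1OC(=O)[C@@H:7]2[C@@H:3](F)[CH:5]=[CH:4][CH2:1][C@H:2]12`, and partner A is `[CH2:1]=[CH:4]/[CH:5]=[CH:3]/F`, which bears C1, C3, C4 and C5, and partner B is `O=C1[CH:2]=[CH:7]C(=O)O1`, which bears C2 and C7.

What must change can be read off the structures. C1-C2 forms and C3-C7 forms, which closes a new six-membered carbon ring fused to the five-membered anhydride ring. C4-C5 rises to a double bond. C1-C4 drops to a single bond, C5-C3 drops to a single bond, and C2-C7 drops to a single bond. The fluorine stands on C3, while C1 is a plain methylene end.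

How high would the barrier be? The forecaster reasoned that the two carbonyl groups make the anhydride's double bond hungry for electrons, and it reasoned that the fluorinated chain should give electrons only moderately. The pairing was expected to be a favourable one. The forecaster argued that the pull of fluorine through the sigma frame should weaken the chain as a giver of electrons, so that the climb should come out above that of the parent chain. The exo approach was expected to add a small further cost.

How would the two new bonds compare? The forecaster reasoned that the lone pairs of fluorine should polarise the chain, so that the unsubstituted end should be the more nucleophilic one. It expected the contact at that end to be the tighter of the two and the contact at the fluorinated carbon to stay longer. The forecaster judged that fluorine should be a weak giver of electrons, so the gap between the two distances was expected to stay limited.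

Where on the path would the saddle point sit? The forecaster pictured both new bonds still long and the chain only partly pyramidalised, and it concluded that the saddle point should lie toward the reactant side.

Now to the calculation, starting with geometry. The reacting atoms form a ring of six atoms in the exo arrangement, and the optimised saddle point has a single imaginary frequency of 443i cm-1. At the methylene end it shows C1-C2 at 2.21 Å at the transition state. For this distance, the forecast of 2.15 Å for C1-C2 is 0.06 Å shorter than the calculated value and counts as a hit.

The fluorinated end comes next, where the same structure has C3-C7 at 2.32 Å. The forecast of 2.35 Å for C3-C7 is 0.03 Å longer than the calculated value and counts as a hit.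

How far have the bonds come? A convention is needed here: charges are IAO charges and bond orders are Wiberg bond orders in the IAO basis, at B3LYP-D3(BJ)/def2-SVP. By that count, C1-C2 has covered 37% of the way to its product bond order at the transition state, and C3-C7 has covered 30% of the way to its product bond order. Across the pair, the two forming bonds have made 33% of their change in bond order on average. Charge has also moved between the molecules, as partner A has given up 0.19 e of charge at the transition state. On the place of the saddle point along the path, the blind forecast that the transition state would be early holds: the saddle point is early.

The energy remains. Its convention is this: energies are given in electronic energy at ωB97X-D/def2-TZVP//B3LYP-D3(BJ)/def2-SVP in the gas phase, unless something else is named, and a barrier is counted from the separated molecules. The product side lies at a reaction energy in electronic energy between the separate, relaxed molecules of the two sides at ωB97X-D/def2-TZVP//B3LYP-D3(BJ)/def2-SVP in the gas phase that comes to -44.8 kcal/mol. The choice of functional matters for the climb: with the saddle point and the minima on both sides kept as optimised at B3LYP-D3(BJ)/def2-SVP, the barrier in electronic energy above the separated molecules in the gas phase comes to 8.9 kcal/mol at B3LYP-D3(BJ)/def2-SVP, 17.8 kcal/mol at B3LYP/6-31G(d), 13.0 kcal/mol at M06-2X/6-311+G(d,p), 14.8 kcal/mol at M06-2X/def2-TZVP and 16.9 kcal/mol at ωB97X-D/def2-TZVP. As to the height of the climb, the blind forecast of 17.0 kcal/mol for the barrier in electronic energy above the separated molecules at ωB97X-D/def2-TZVP//B3LYP-D3(BJ)/def2-SVP in the gas phase lies 0.1 kcal/mol over the calculated value and counts as a hit.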